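`CC(C)c1cccc[c:1]1[O:6][C:5](C)=[S:9]`

Let us start at the board with what has to happen: C1-S9 forms and C1-O6 breaks. Here is the step as drawn, with the labels we will use: `CC(C)c1cccc[c:1]1[O:6][C:5](C)=[S:9]>>CC(C)c1cccc[c:1]1[S:9][C:5](C)=[O:6]`. The step drawn here, read from left to right, is a 1,3 shift of an aryl group from oxygen to sulfur in O-aryl thiono compounds.

We read the left side slowly. There is a benzene ring, and C1 is the ring carbon that carries O6. The ring carbon next to C1 carries an isopropyl group. O6 links C1 to C5, and C5 carries a methyl group and a double bond to S9. Now we read the right side. The same ring and the same isopropyl group are there, and C1 now carries S9. S9 links C1 to C5, and C5 keeps its methyl group and holds O6 by a double bond. So the aryl group has changed its partner from O6 to S9, and C5 is bonded to both of these atoms on each side of the drawing. As drawn, O6-C5 rises to a double bond and C5-S9 drops to a single bond.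

The path has a single stage. We want to walk along that path from the reactant end, and for that walk we need two conventions. For the heights, unless something else is named, an energy here is an electronic energy at B3LYP-D3(BJ)/def2-SVP in the gas phase and a barrier is counted from the minimum at the reactant end of the path. For the bonds, by bond order is meant the Wiberg bond order in the IAO basis.

We put our eye on C1 and the two atoms it deals with, S9 and O6. 4% into the stretch of the path in which the bonds change, the electronic energy at B3LYP-D3(BJ)/def2-SVP in the gas phase stands at 17.6 kcal/mol above the minimum at the reactant end of the path; C1-S9 is 2.60 Å long (bond order 0.07), C1-O6 is 1.49 Å long (0.88).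

Next we turn to the top of the path. Where does the transition state lie? The transition state is reached at 48% of the stretch of the path in which the bonds change. And how far have C1-S9 and C1-O6 come in bond order at that point? At the transition state the two forming and breaking bonds stand, on average, at 54% of their change in bond order; under 40% counts as early and over 60% as late, so it is central; the per cent of the stretch measures something else, the place on the way. How high is this point? The calculation gives a barrier of 41.5 kcal/mol at B3LYP-D3(BJ)/def2-SVP in the gas phase, in electronic energy, above the minimum at the reactant end of the path. Right beside it stands a barrier of 44.3 kcal/mol at ωB97M-V/def2-TZVP//B3LYP-D3(BJ)/def2-SVP in the gas phase, in electronic energy, above the minimum at the reactant end of the path.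

We go on over the top and keep our eye on C1, with S9 on one side and O6 on the other. 98% into the stretch of the path in which the bonds change, the electronic energy at B3LYP-D3(BJ)/def2-SVP in the gas phase stands at 14.5 kcal/mol above the minimum at the reactant end of the path; C1-S9 is 2.00 Å long (bond order 0.93), C1-O6 is 2.32 Å long (0.03). At 98% of that stretch the path is not yet at its end: the energy there lies 25.1 kcal/mol above the minimum at the product end of the path. For the step as a whole, the calculation finds a -10.6 kcal/mol reaction energy at B3LYP-D3(BJ)/def2-SVP in the gas phase, in electronic energy, between the minima at the two ends of the path.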